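Which bonds have to be made and broken in `Fc1ccccc1[C@H:2]1[CH:6]=[CH:7][CH2:3][N:1]=[N:4]1>>Fc1ccccc1/[CH:2]=[CH:6]/[CH:7]=[CH2:3].[N:1]#[N:4]`, and what happens at each labelled atom?

The step drawn here, read from left to right, is a retro-Diels-Alder loss of dinitrogen from a 3,6-dihydropyridazine to a diene.

Two bonds have to break, C2-N4 and C3-N1, and these are the only two bonds between carbon and nitrogen in the reactant. No bond appears between atoms that were unconnected in the reactant: what has to be made is bond order between neighbours. C2-C6 rises to a double bond, C7-C3 rises to a double bond, and N1-N4 rises to a triple bond, while C6-C7 drops to a single bond.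

Now look at the reactant. It is a six-membered ring: walking round from C2 you meet C6, C7, C3, N1 and N4, and N4 is bonded back to C2. The ring holds two double bonds as drawn, C6-C7 between two carbons and N1-N4 between the two nitrogens. C2 and C3 are the two saturated ring carbons, and each carries one of the breaking bonds to nitrogen. C2 bears one hydrogen and a phenyl ring with a fluorine on the ring carbon next to the point of attachment, and it is the one stereocentre of the reactant. C3 is a methylene with two hydrogens. C6 and C7 bear one hydrogen each, and N1 and N4 bear no hydrogen. The aryl group is the only substituent on the ring.

What is new in the products is a free molecule of dinitrogen and an open four-carbon chain, with C2 bearing the aryl group and one hydrogen at one end of an E double bond, and C3 a terminal methylene.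

The geometries come from B3LYP-D3(BJ)/def2-SVP; the barriers, electronic energies in the gas phase, count from the reactant at its lowest located minimum.

Between B3LYP/def2-SVP and B3LYP-D3(BJ)/def2-SVP this step's barrier moves by +0.2 kcal/mol: from 5.8 kcal/mol to 6.0 kcal/mol.

The class's own record, 326 steps computed alike: a median move of -0.2 kcal/mol, eight of ten from -0.8 kcal/mol to +0.4 kcal/mol: this step lies inside that span.

Between B3LYP/def2-SVP and B3LYP-D3(BJ)/def2-SVP the class's median move is small, -0.2 kcal/mol: on a next step of this class computed alike it is the allowance that counts: 0.6 kcal/mol around the barrier at B3LYP/def2-SVP with the median added, as in eight of ten or more of these steps.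

Tried on this step: 5.6 kcal/mol expected, 6.0 kcal/mol found at B3LYP-D3(BJ)/def2-SVP: off by 0.4 kcal/mol, inside the allowance.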